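I start where the forecaster started, with nothing but the two drawings. The forecaster thought of a formyl group that would move from oxygen to nitrogen while a small ring closes. I write the starting material as `C/[N:5]=[C:1](\O)C[O:2][CH:3]=O` and the product as `C[N:5]([CH:3]=O)[C@@:1]1(O)C[O:2]1`, and I read off the changes. C3-N5 forms. C1-O2 forms. C3-O2 breaks. C1-N5 drops to a single bond. The product carries a ring of three atoms as drawn, made of C1, O2 and the methylene carbon between them. The methyl group stays on N5 and the hydroxyl group stays on C1.

Now the reasoning behind the guesses. The forecaster reasoned that the acyl transfer would pass through a cramped four-centred arrangement around C3. It reasoned that this arrangement should be costly by itself. The forecaster argued that a strong double bond would be given up, and that a small ring would have to be paid for. The product was therefore expected to lie above the reactant. From that the forecaster concluded that the transition state should look like the product. It pictured C3-N5 as largely made there, and it pictured C3-O2 as stretched beyond its normal length. C3-N5 was expected to be the shorter of the two. For the barrier, the forecaster judged that a rearrangement of several bonds should cost more than an ordinary acyl substitution. It thought that no stabilising charge separation would help in the gas phase.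

I turn to the calculation, geometry before energy. The reacting atoms form a ring of four atoms at the saddle point. I take the nitrogen contact to begin with. The optimised saddle point has C3-N5 measuring 1.50 Å at the transition state, against C3-N5 measuring 1.37 Å at the product end of the path. On this distance, the blind forecast of 1.80 Å for C3-N5 at the transition state was 0.30 Å too long.

Next the ester bond. I find C3-O2 measuring 1.34 Å at the reactant end of the path, and then C3-O2 measuring 2.23 Å at the transition state. The forecast of 2.00 Å for C3-O2 was 0.23 Å too short.

The ring closure remains. Here C3-O2 at the transition state, 2.23 Å, is longer than C1-O2, 2.02 Å.

How far has each bond come? I need a convention for that: bond orders are Wiberg bond orders in the IAO basis and charges are IAO charges, at B3LYP-D3(BJ)/def2-SVP. With it, C3-N5 stands at 71% of its change in bond order at the transition state, and C3-O2 stands at 82% of its change in bond order. For the closing ring, C1-O2 stands at 31% of its change in bond order. As for the sequence, along the path C3-N5 changes before C1-O2, and along the path C1-O2 lags behind C3-O2. I also check the bond that only changes its order, and the saddle point shows a C1-N5 bond order of 1.31 at the transition state. The oxygen is worth a look while it sits between its two carbons. It goes from O2 with a charge of -0.32 e at the reactant end of the path to O2 with a charge of -0.61 e at the transition state. The path runs in one stage. Over all of them, the three forming and breaking bonds have made 61% of their change in bond order on average at the transition state. Where on the path does the saddle point lie? The blind forecast that the transition state would be late holds: this is a late transition state.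

Now the energies, and I fix the terms once: what follows is electronic energy at ωB97M-V/def2-TZVP on geometries from B3LYP-D3(BJ)/def2-SVP in the gas phase wherever nothing else is named, with each barrier counted from the minimum at the reactant end of the path. The two ends of the path are separated by a reaction energy in electronic energy between the minima at the two ends of the path at ωB97M-V/def2-TZVP//B3LYP-D3(BJ)/def2-SVP in the gas phase that comes to 14.9 kcal/mol. How high is the climb? I check the other functionals beforehand. One gives a 52.4 kcal/mol barrier in electronic energy above the minimum at the reactant end of the path at B3LYP-D3(BJ)/def2-SVP in the gas phase. Another gives a 56.6 kcal/mol barrier in electronic energy above the minimum at the reactant end of the path at M06-2X/def2-TZVP//B3LYP-D3(BJ)/def2-SVP in the gas phase. The value I settle on is a 53.2 kcal/mol barrier in electronic energy above the minimum at the reactant end of the path at ωB97M-V/def2-TZVP//B3LYP-D3(BJ)/def2-SVP in the gas phase. Against that number, the blind forecast of 48.0 kcal/mol for the barrier in electronic energy above the minimum at the reactant end of the path at ωB97M-V/def2-TZVP//B3LYP-D3(BJ)/def2-SVP in the gas phase was 5.2 kcal/mol too low.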